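The first partner, `C=C[C:8]#[N+:1][O-:2]`, is a nitrile oxide. Its carbon C8 bears a vinyl group on one side and is triply bonded to N1 on the other, and N1, drawn with a positive formal charge, is bonded to the negatively charged oxygen O2. The second partner, `O=C1C=C(Br)C(=O)[CH:7]=[CH:6]1`, is a six-membered ring with two carbonyl groups and two ring double bonds. One of these double bonds carries a bromine atom. The other one, C7-C6, carries only hydrogen atoms, and each of its carbons stands next to a carbonyl carbon. C7 is the neighbour of the carbonyl group that also adjoins the brominated carbon, while C6 is the neighbour of the carbonyl group on the opposite side of the ring.

In the product `C=C[C:8]1=[N:1][O:2][C@@H:6]2C(=O)C=C(Br)C(=O)[C@H:7]12` the three atoms C8, N1 and O2 are joined to C7 and C6, so a new five-membered ring is fused to the six-membered one. Two bonds form: C8-C7 forms between the two carbon atoms, and O2-C6 forms between the oxygen and the other end of the alkene. As drawn, C8-N1 drops to a double bond and C7-C6 drops to a single bond. The vinyl group, the brominated double bond and both carbonyl groups appear unchanged in the drawn product. At the transition state the reacting atoms form a ring of five atoms.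

Several things are open. How high is the barrier? Where on the path does the transition state lie? How long are the two new bonds near each end of the path, and what is the energy there?

Two conventions are needed for the answers. For the energies, unless something else is named, an energy here is an electronic energy at B3LYP-D3(BJ)/def2-SVP in the gas phase, and a barrier is counted from the complex of the two partners. For the bonds, by bond order is meant the Wiberg bond order in the IAO basis.

The place to look near the reactant end is the pair of contacts between the ends of the nitrile oxide and the two alkene carbons: at 4% of the stretch of the path in which the bonds change the electronic energy at B3LYP-D3(BJ)/def2-SVP in the gas phase is 7.3 kcal/mol above the complex of the two partners, with C8-C7 at 2.58 Å (bond order 0.06), O2-C6 at 2.55 Å (0.06).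

The next thing to locate is the top of the profile. According to the calculation, the transition state lies at 40% of the stretch of the path in which the bonds change. By the same measure, judged by how far the bond changes have come, the transition state is early. The energy at that top corresponds to a 14.5 kcal/mol barrier in electronic energy above the complex of the two partners at B3LYP-D3(BJ)/def2-SVP in the gas phase. A single-point energy on the same geometry yields a 16.7 kcal/mol barrier in electronic energy above the complex of the two partners at ωB97M-V/def2-TZVP//B3LYP-D3(BJ)/def2-SVP in the gas phase.

Does an intermediate interrupt the path between the two partners and the fused product? In the computed profile, the path runs in one stage.

How far along must one go until each new bond has reached the midpoint of its change? For the carbon-carbon contact, C8-C7 is half changed at 51% of the stretch of the path in which the bonds change. For the oxygen-carbon contact, O2-C6 is half changed at 60% of that stretch.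

What remains is the product side, where the two contacts of the new ring are again the quantities to read, alongside the energy: at 77% of the stretch of the path in which the bonds change the electronic energy at B3LYP-D3(BJ)/def2-SVP in the gas phase is 2.4 kcal/mol below the complex of the two partners, with C8-C7 at 1.70 Å (bond order 0.82), O2-C6 at 1.89 Å (0.62).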